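Bonds to make, bonds to break, by atom label: `CC(=O)OCc1cc[n:1][c:2]([N:5]=[N+:7]=[N-:9])c1>>CC(=O)OCc1cc[n:1]2[c:2](c1)[n:5][n:7][n:9]2`. The step drawn here, read from left to right, is an azide-tetrazole ring closure. N1-N9 is the one new bond on the product side, and the drawing shows no bond gone. On the left stands a pyridine, with N1 as its ring nitrogen and C2 as the ring carbon beside it. An acetoxymethyl group stands on the ring carbon across from N1. An azide chain stands on C2, joined through N5, with N7 in the middle and N9 at the free end. As drawn, N7 carries a formal positive charge and N9 a formal negative charge. N1 has two neighbours, C2 and a ring carbon bearing hydrogen, and N9 has N7 as its one neighbour. On the right stands a fused tetrazolopyridine. N9 is bonded to N1 there, so a five-membered ring closes through N1, C2, N5, N7 and N9. That ring holds four nitrogens and one carbon, and it shares N1 and C2 with the six-membered ring. N1 has three neighbours on this side, and the product is drawn with no formal charges. In the new ring, C2-N5 gains double-bond character. The energies are electronic, in the gas phase; both levels are run on one set of geometries, from B3LYP-D3(BJ)/def2-SVP; reaction energies are differences between the reactant and the product, each at its lowest located minimum. The reaction energy of this step is 1.5 kcal/mol at B3LYP/def2-SVP, 0.7 kcal/mol at B3LYP-D3(BJ)/def2-SVP; the shift is -0.8 kcal/mol. Over 401 counted steps of this class, the shift has a median of -0.8 kcal/mol, eight of ten from -1.2 kcal/mol to -0.3 kcal/mol; among those counted, this step lies inside that span. With a further step of this class in hand, its reaction energy at B3LYP/def2-SVP less 0.8 kcal/mol stands for the one at B3LYP-D3(BJ)/def2-SVP, with a margin of 0.5 kcal/mol, as far as that span reaches from the median; that margin is on the change of level alone. Worked on this step, 1.5 kcal/mol less 0.8 kcal/mol makes 0.7 kcal/mol: the value at B3LYP-D3(BJ)/def2-SVP, to the tenth. B3LYP-D3(BJ)/def2-SVP puts this step's reaction energy too high: on the same geometries ωB97M-V/def2-TZVP gives -4.8 kcal/mol. In electronic energy the step is therefore downhill, not uphill.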